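`Clc1cccc([N:8]=[N+:7]=[N-:5])c1.CS(=O)(=O)/[CH:3]=[CH:2]/C`

Two bonds have to be made on this board, N8-C3 and N5-C2, and we read them off the reaction as drawn, `Clc1cccc([N:8]=[N+:7]=[N-:5])c1.CS(=O)(=O)/[CH:3]=[CH:2]/C>>CS(=O)(=O)[C@@H:3]1[N:8](c2cccc(Cl)c2)[N:7]=[N:5][C@H:2]1C`.

The step drawn here, read from left to right, is a 1,3-dipolar cycloaddition of an azide to an alkene.

Let us walk round the structures. N8 is the azide nitrogen that carries the chlorophenyl ring, and N5 is the terminal nitrogen at the other end of the azide. C3 carries the methylsulfonyl group and C2 carries the methyl group. On the azide side, N8-N7 drops to a single bond. On the alkene side, C3-C2 drops to a single bond.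

We take the saddle point and the minima on both sides as optimised at B3LYP-D3(BJ)/def2-SVP, and every other level here is a single point on those geometries. At the saddle point the reacting atoms form a ring of five atoms. What does a change of level do to the barrier of this one saddle point? How high is the barrier at each level? And what reaction energy does each level give the step?

Before any number, let us fix our terms: here the level is B3LYP-D3(BJ)/def2-SVP in the gas phase, energies are told in electronic energy and a barrier is measured from the separated molecules, save where something else is named.

We start with the term built into the geometry's own level: at B3LYP-D3(BJ)/def2-SVP, in electronic energy, the D3(BJ) dispersion term lowers the barrier, counted from the separated molecules, by 11.1 kcal/mol. Then we change functional and basis set at once: in electronic energy in the gas phase, the change from B3LYP-D3(BJ)/def2-SVP to M06-2X/def2-TZVP//B3LYP-D3(BJ)/def2-SVP raises the barrier, counted from the separated molecules, by 11.1 kcal/mol. Now we take a third functional through three basis sets. On the first of them, in electronic energy in the gas phase, the change from B3LYP-D3(BJ)/def2-SVP to ωB97X-D/6-311+G(d,p)//B3LYP-D3(BJ)/def2-SVP raises the barrier, counted from the separated molecules, by 7.7 kcal/mol. On the second, in electronic energy in the gas phase, the change from B3LYP-D3(BJ)/def2-SVP to ωB97X-D/def2-SVP//B3LYP-D3(BJ)/def2-SVP raises the barrier, counted from the separated molecules, by 5.4 kcal/mol. On the third, in electronic energy in the gas phase, the change from B3LYP-D3(BJ)/def2-SVP to ωB97X-D/def2-TZVP//B3LYP-D3(BJ)/def2-SVP raises the barrier, counted from the separated molecules, by 11.7 kcal/mol.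

Where does each of these levels place the barrier itself? On the geometries optimised at B3LYP-D3(BJ)/def2-SVP, the saddle point's and those of the minima on both sides, the barrier in electronic energy above the separated molecules in the gas phase comes to 11.6 kcal/mol at B3LYP-D3(BJ)/def2-SVP, 22.7 kcal/mol at B3LYP/def2-SVP, 22.7 kcal/mol at M06-2X/def2-TZVP, 19.3 kcal/mol at ωB97X-D/6-311+G(d,p), 17.0 kcal/mol at ωB97X-D/def2-SVP and 23.3 kcal/mol at ωB97X-D/def2-TZVP.

Now the two ends of the step, in the same order of levels. We begin with a reaction energy of -32.6 kcal/mol at B3LYP-D3(BJ)/def2-SVP in the gas phase, in electronic energy, between the separate, relaxed molecules of the two sides. Next on the board comes a reaction energy of -21.6 kcal/mol at B3LYP/def2-SVP//B3LYP-D3(BJ)/def2-SVP in the gas phase, in electronic energy, between the separate, relaxed molecules of the two sides. After that we write a reaction energy of -27.0 kcal/mol at M06-2X/def2-TZVP//B3LYP-D3(BJ)/def2-SVP in the gas phase, in electronic energy, between the separate, relaxed molecules of the two sides. The third functional then gives a reaction energy of -33.6 kcal/mol at ωB97X-D/6-311+G(d,p)//B3LYP-D3(BJ)/def2-SVP in the gas phase, in electronic energy, between the separate, relaxed molecules of the two sides. Its next entry is a reaction energy of -37.6 kcal/mol at ωB97X-D/def2-SVP//B3LYP-D3(BJ)/def2-SVP in the gas phase, in electronic energy, between the separate, relaxed molecules of the two sides. Its remaining entry is a reaction energy of -27.7 kcal/mol at ωB97X-D/def2-TZVP//B3LYP-D3(BJ)/def2-SVP in the gas phase, in electronic energy, between the separate, relaxed molecules of the two sides.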